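In `C[S@:7](=O)[O:6][CH2:9][C:2](c1ncco1)=[CH2:1]>>C[S@@:7](=O)([CH2:1][C:2](c1ncco1)=[CH2:9])=[O:6]`, the bond to make is C1-S7 and the bond to break is C9-O6. The step drawn here, read from left to right, is a [2,3] rearrangement of an allyl sulfinate to an allyl sulfone. In the reactant, S7 carries a methyl group, one doubly bonded oxygen and O6, which links it to the methylene carbon C9. C9 sits on C2, and C2 carries two further partners: an oxazole ring, joined through the ring carbon between its nitrogen and its oxygen, and the methylene end C1, joined to C2 by a double bond. C1 stands at the other end of the three-carbon chain from C9. In the product, S7 has four neighbours: the methyl carbon, two doubly bonded oxygens and C1. O6-S7 rises to a double bond. C1-C2 drops to a single bond and C2-C9 rises to a double bond, which leaves C9 as the methylene end and C1 as a methylene group between C2 and the sulfur. One level serves throughout, B3LYP-D3(BJ)/def2-SVP, and the energies are electronic; as its zero a barrier has the reactant at its lowest located minimum; nothing was optimised in a solvent model: the gas-phase geometries are kept, and the energy in such a model is computed on them as they are. This step's barrier stands at 31.9 kcal/mol in a conductor-like polarizable continuum model of acetonitrile and at 32.3 kcal/mol in the SMD (solvation model based on density) continuum model of acetonitrile, a shift of +0.4 kcal/mol with the change of model. Among the steps counted for the class, 96 in all, the median of the shifts is +0.5 kcal/mol, and +0.3 kcal/mol to +0.9 kcal/mol is the span of eight in ten; this step belongs to those counted and lies within that span. As for a further step of this class, add 0.5 kcal/mol to its barrier in the conductor-like model of acetonitrile to estimate the one in the SMD model of acetonitrile, plus or minus 0.4 kcal/mol (so far does the span reach from its median); what the margin covers is the shift's spread among the counted steps, not a model's error; the margin of this class is larger than half of its median shift (0.4 kcal/mol against 0.5 kcal/mol): in eight of ten counted steps the barrier shifts the same way, by +0.3 kcal/mol at one end and +0.9 kcal/mol at the other. On the present step 31.9 kcal/mol plus 0.5 kcal/mol comes out at 32.4 kcal/mol, and the calculation in the SMD model of acetonitrile has 32.3 kcal/mol, a distance of 0.1 kcal/mol, inside the margin; without the 0.5 kcal/mol of the rule the gap is 0.4 kcal/mol.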